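In `COC[N+:8](=[CH2:3])[CH-:1]/[CH:2]=[C:7](/C)[CH3:6]>>COC[N:8]([CH3:3])/[CH:1]=[CH:2]\[C:7](C)=[CH2:6]`, H6-C6 has to break and H6-C3 has to form. As drawn, from left to right, this step is a [1,6] shift of hydrogen from a methyl group, cis to the dipole on the far carbon of the vinyl group, to the methylene end of a vinyl azomethine ylide, giving an N-methyl-1-aminodiene.

What else has to change in the drawing? C6-C7 rises to a double bond, C7-C2 drops to a single bond, C2-C1 rises to a double bond and N8-C3 drops to a single bond. The formal charges on N8 and C1 are gone in the drawn product. C6 is a methyl carbon on C7, and C7 bears a second methyl group. N8 carries the methoxymethyl group, and C3 ends as a methyl group on N8. H6 has to cross between the two ends of the chain C6-C7-C2-C1-N8-C3.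

Now the questions, with one convention in place: charges are IAO charges and bond orders are Wiberg bond orders in the IAO basis, at B3LYP-D3(BJ)/def2-SVP. What are the two distances that matter at each stage of the move? The optimised structures have an H6-C6 distance of 1.12 Å at the reactant end of the path and an H6-C3 distance of 1.10 Å at the product end of the path. Between these two ends, the saddle point shows lengths of 1.53 Å for H6-C3 and 1.27 Å for H6-C6 at the transition state.

A distance alone leaves the progress of each bond open, so what do the bond orders say? The saddle point has H6-C3 with a bond order of 0.34 and H6-C6 with a bond order of 0.59. On the scale of each bond's own change, H6-C3 stands at 32% of its change in bond order, and H6-C6 stands at 34% of its change in bond order. Which of the two has come further? H6-C6 and H6-C3 are about equally far along at the transition state. The rest of the chain needs checking too, and there the saddle point has C6-C7 with a bond order of 1.26 at the transition state, C7-C2 with a bond order of 1.46 and C2-C1 with a bond order of 1.40.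

Does H6 carry charge across with it? The calculation has 0.13 e on H6 at the reactant end of the path, beside 0.14 e on H6 at the transition state.

Where between reactant and product does the saddle point lie, and does anything interrupt the path? The transition state is early, and the path has a single stage.

Only the energies remain. Here the level is ωB97M-V/def2-TZVP//B3LYP-D3(BJ)/def2-SVP in the gas phase, energies are told in electronic energy and a barrier is measured from the minimum at the reactant end of the path, save where something else is named. How high is the barrier, and how much does the figure rest on the choice of method? One set of structures, the saddle point and the minima on both sides as optimised at B3LYP-D3(BJ)/def2-SVP, gives a barrier in electronic energy above the minimum at the reactant end of the path in the gas phase of 3.3 kcal/mol at B3LYP-D3(BJ)/def2-SVP, 4.2 kcal/mol at M06-2X/6-31G(d), 3.5 kcal/mol at PBE0-D3(BJ)/def2-TZVP, 4.9 kcal/mol at ωB97X-D/6-311+G(d,p) and 6.0 kcal/mol at ωB97M-V/def2-TZVP.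

Does a continuum medium move that figure? At B3LYP-D3(BJ)/def2-SVP, in electronic energy, the SMD (solvation model based on density) continuum model of acetonitrile in place of the gas phase moves the barrier, counted from the reactant at its lowest located minimum, by 0.5 kcal/mol: the two values count as about the same.

Where does the step end? The path closes with a reaction energy that comes to -28.9 kcal/mol between the minima at the two ends of the path, in electronic energy at ωB97M-V/def2-TZVP//B3LYP-D3(BJ)/def2-SVP in the gas phase.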